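On seeing `C/C=C(/N)C(=O)NO` beside `C[C@H](NO)C(N)=C=O`, the forecaster thought of a migration of the hydroxylamino nitrogen across a chain of three carbon atoms. The labelled reaction is `C/[CH:6]=[C:8](/N)[C:3](=[O:9])[NH:7]O>>C[C@@H:6]([C:8](N)=[C:3]=[O:9])[NH:7]O`. In the reactant N7 is bonded to the carbonyl carbon C3, which is joined to C8, and C8 carries the amino group and a double bond to C6. In the product N7 is bonded to C6, which also bears the methyl group and is now tetrahedral. The bond N7-C6 forms and the bond N7-C3 breaks. The bond C8-C6 drops to a single bond, and the bond C3-C8 rises to a double bond, which leaves C3 doubly bonded on two sides, to C8 and to O9. The reacting atoms N7, C3, C8 and C6 close a ring of four atoms.

The forecaster reasoned that a shift through such a four-membered arrangement is disfavoured by its orbital topology and should therefore be costly. It reasoned further that the amino group on C8 would feed electron density into the carbon chain and would lend the transition state some separation of charge. In the forecaster's view the hydroxyl group on N7 would help the nitrogen to depart. The forecaster weighed these two effects against each other, and its guessed barrier should be read as the outcome of that weighing. The forecaster also thought that exchanging the amide for the cumulated product would cost energy, so that the transition state should lie toward the product side. From this the forecaster inferred that the bond from nitrogen to the carbonyl carbon would be stretched strongly. It expected the new bond from nitrogen to the methyl-bearing carbon to be the slightly longer of the two.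

The geometry of the saddle point comes before its height. The calculation gives lengths of 1.96 Å for N7-C6 and 1.53 Å for N7-C3 at the transition state. For reference, the calculation places N7-C3 at 1.38 Å at the reactant end of the path and N7-C6 at 1.46 Å at the product end of the path. How much bonding stands behind these distances is a matter of bond orders, for which charges are IAO charges and bond orders are Wiberg bond orders in the IAO basis, at B3LYP-D3(BJ)/def2-SVP. The calculation finds an N7-C6 bond order of 0.50 at the transition state and an N7-C3 bond order of 0.84. Expressed as progress, N7-C6 stands at 50% of its change in bond order, while N7-C3 stands at 28% of its change in bond order. As for the sequence, along the path N7-C3 lags behind N7-C6, and the path runs in one stage. Over both bonds, on average the two forming and breaking bonds stand at 39% of their change in bond order at the transition state. The carbon chain shows a C8-C6 bond order of 1.20 and a C3-C8 bond order of 1.29. The charges at the two ends of the migration are the next question. The calculation puts -0.20 e on C6 at the reactant end of the path and 0.02 e on C6 at the transition state. For the migrating nitrogen it gives -0.18 e on N7 at the reactant end of the path and -0.10 e on N7 at the transition state.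

With the geometry settled, the energies need a convention: the level is ωB97M-V/def2-TZVP//B3LYP-D3(BJ)/def2-SVP in the gas phase and the energies are given in electronic energy, unless something else is named; a barrier is counted from the minimum at the reactant end of the path. The calculation gives a reaction energy of 21.6 kcal/mol in electronic energy between the minima at the two ends of the path at ωB97M-V/def2-TZVP//B3LYP-D3(BJ)/def2-SVP in the gas phase. For the height of the saddle point, the same saddle point gives a barrier in electronic energy above the minimum at the reactant end of the path in the gas phase of 61.6 kcal/mol at B3LYP-D3(BJ)/def2-SVP, 64.0 kcal/mol at M06-2X/def2-TZVP and 62.2 kcal/mol at ωB97M-V/def2-TZVP.

The verdicts can now be taken item by item. On the new bond: the blind forecast of 2.05 Å for N7-C6 at the transition state came out 0.09 Å too long, which counts as a hit. On the bond that is given up: the forecast of 1.95 Å for N7-C3 came out 0.42 Å too long. On the position of the saddle point along the path: the blind forecast that the transition state would be late does not hold: this is an early transition state. On the barrier: the blind forecast of 48.0 kcal/mol for the barrier in electronic energy above the minimum at the reactant end of the path at ωB97M-V/def2-TZVP//B3LYP-D3(BJ)/def2-SVP in the gas phase came out 14.2 kcal/mol too low.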